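`C#[C:5][C:4](=O)[O:6][C:3](=O)O`

The bonds that have to change are C3-C5, C4-C5, C3-O6 and C4-O6, in this reaction as drawn: `C#[C:5][C:4](=O)[O:6][C:3](=O)O>>C#[C:5][C:3](=O)O.O=[C:4]=[O:6]`. In this step a carbon-carbon bond forms, a carbon-carbon bond breaks, a carbon-oxygen bond breaks and a carbon-oxygen single bond becomes a double bond; the steps of its class, steps that start from one molecule, taken from two public data sets and computed anew, all share this pattern of bonds between the same elements. The sorting looks at the changing bonds and at which of them share an atom, at nothing beyond in the molecule; the members hold up to 10 non-hydrogen atoms.

The starting material is a single open-chain molecule, a mixed anhydride of propiolic acid and carbonic acid. O6 is the bridging oxygen, singly bonded to both C4 and C3. C4 is the acyl carbon on the alkyne side: it carries a carbonyl oxygen, O6 and C5. C5 is the inner carbon of a terminal alkyne, triple-bonded to the end carbon, which holds the one alkyne hydrogen. C3 is the carbonate carbon: it carries a carbonyl oxygen, a hydroxyl group and O6. In the drawing, C3 and C5 have no bond between them and stand three bonds apart along the chain, through C4 and O6.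

In this step the alkyne carbon C5 changes partners: C4-C5 breaks and C3-C5 forms. In the same step C3-O6 breaks and C4-O6 rises to a double bond. At the saddle point, C3, C4, C5 and O6 form a ring of four atoms. One molecule goes in and two come out. The products are propiolic acid, with the alkyne now on C3 through the new C3-C5 bond, and carbon dioxide, where C4 bears O6 and its carbonyl oxygen by two double bonds.

Both barriers count from the minimum at the reactant end of the path, at B3LYP-D3(BJ)/def2-SVP, with geometries and harmonic frequencies of that level, as an ideal gas at 298.15 K and 1 atm; in this class one molecule passes through the saddle point. Three terms lead from the electronic barrier to the free energy of activation: zero-point energy, thermal enthalpy, and minus the temperature times the entropy, each as a change. -2.3 kcal/mol: that is the correction of this step, whose barrier is 58.1 kcal/mol in electronic energy and 55.8 kcal/mol in free energy. 101 steps of the class are counted: their median correction is -2.6 kcal/mol, and four of five run from -4.7 kcal/mol to -1.3 kcal/mol; this step's correction lies inside that range. Taking 2.6 kcal/mol off the electronic barrier of each of these steps gave the one in free energy to within 2.1 kcal/mol in at least four cases in five: the margin to keep. Checked on this step itself: 55.5 kcal/mol from the rule, 55.8 kcal/mol from the calculation, a distance of 0.3 kcal/mol, inside the margin.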